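`C[CH:5]=[C:8]=O.FC[CH:4]=[O:7]`

Study notes: ketene plus aldehyde, what "the barrier" means.

C5, the end carbon of the ketene `C[CH:5]=[C:8]=O`, carries a methyl group and one hydrogen. Next to it sits C8, the central ketene carbon, which holds its own oxygen. In the aldehyde `[O:7]=[CH:4]CF`, C4 carries a fluoromethyl group and O7 is the carbonyl oxygen. C5-C4 and C8-O7 are the two new bonds. C5-C8 drops to a single bond, and so does C4-O7. The product `C[C@H]1C(=O)O[C@H]1CF` has a four-membered ring with one oxygen in it.

From the structures the forecaster reasoned that O7 should approach C8 and that C4 should accept electron density from C5. The forecaster expected uncatalysed closures of this kind to be slow. The methyl group would help the new carbon-carbon bond slightly and hinder the approach. The forecaster judged that the fluoromethyl group would make C4 a better acceptor and O7 a poorer donor, and that these effects would roughly offset. The forecaster reasoned that trading two pi bonds for two sigma bonds should pay off strongly, and that the four-membered ring should hand part of that gain back.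

Time for numbers: what follows is electronic energy at ωB97M-V/def2-TZVP on geometries from B3LYP-D3(BJ)/def2-SVP in the gas phase wherever nothing else is named, with each barrier counted from the separated molecules. For the saddle point the calculation has a barrier of 22.2 kcal/mol in electronic energy above the separated molecules at ωB97M-V/def2-TZVP//B3LYP-D3(BJ)/def2-SVP in the gas phase. The blind forecast of 33.0 kcal/mol for the barrier in electronic energy above the separated molecules at ωB97M-V/def2-TZVP//B3LYP-D3(BJ)/def2-SVP in the gas phase was 10.8 kcal/mol too high. The whole step comes out with a reaction energy of -35.4 kcal/mol in electronic energy between the separate, relaxed molecules of the two sides at ωB97M-V/def2-TZVP//B3LYP-D3(BJ)/def2-SVP in the gas phase. The blind forecast of -28.0 kcal/mol for the reaction energy in electronic energy between the separate, relaxed molecules of the two sides at ωB97M-V/def2-TZVP//B3LYP-D3(BJ)/def2-SVP in the gas phase was 7.4 kcal/mol too high.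

Now the same saddle point in other kinds of energy. Zero-point energy comes in first, with a barrier of 24.1 kcal/mol in electronic energy with zero-point energy above the separated molecules at ωB97M-V/def2-TZVP//B3LYP-D3(BJ)/def2-SVP in the gas phase. Going from electronic energy to electronic energy with zero-point energy at B3LYP-D3(BJ)/def2-SVP in the gas phase raises the barrier, counted from the separated molecules, by 2.0 kcal/mol.

The enthalpy of activation is the enthalpy of the saddle point minus the enthalpy of the separated molecules.

Enthalpy brings a barrier of 23.2 kcal/mol in enthalpy above the separated molecules at ωB97M-V/def2-TZVP//B3LYP-D3(BJ)/def2-SVP in the gas phase. Going from electronic energy to enthalpy at B3LYP-D3(BJ)/def2-SVP in the gas phase raises the barrier, counted from the separated molecules, by 1.1 kcal/mol. Free energy gives a barrier of 36.6 kcal/mol in free energy (harmonic, 1 atm) above the separated molecules at ωB97M-V/def2-TZVP//B3LYP-D3(BJ)/def2-SVP in the gas phase. Going from electronic energy to free energy (harmonic, 1 atm) at B3LYP-D3(BJ)/def2-SVP in the gas phase raises the barrier, counted from the separated molecules, by 14.4 kcal/mol. The treatment of low modes comes next, with a barrier of 36.9 kcal/mol in free energy (low modes after Grimme, 1 atm) above the separated molecules at ωB97M-V/def2-TZVP//B3LYP-D3(BJ)/def2-SVP in the gas phase. The standard state is the final switch, with a barrier of 34.7 kcal/mol in free energy (harmonic, 1 M) above the separated molecules at ωB97M-V/def2-TZVP//B3LYP-D3(BJ)/def2-SVP in the gas phase and a barrier of 35.0 kcal/mol in free energy (low modes after Grimme, 1 M) above the separated molecules at ωB97M-V/def2-TZVP//B3LYP-D3(BJ)/def2-SVP in the gas phase.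

Now the level, with the geometries untouched. On the geometries optimised at B3LYP-D3(BJ)/def2-SVP, the saddle point's and those of the minima on both sides, the barrier in electronic energy above the separated molecules in the gas phase comes to 18.7 kcal/mol at B3LYP-D3(BJ)/def2-SVP, 18.4 kcal/mol at PBE0-D3(BJ)/def2-TZVP, 24.5 kcal/mol at ωB97X-D/6-311+G(d,p) and 22.2 kcal/mol at ωB97M-V/def2-TZVP. Two entries get a line each. Set against B3LYP-D3(BJ)/def2-SVP, PBE0-D3(BJ)/def2-TZVP//B3LYP-D3(BJ)/def2-SVP moves the barrier, counted from the separated molecules, by 0.2 kcal/mol, which counts as about the same, both in electronic energy in the gas phase. Meanwhile, set against B3LYP-D3(BJ)/def2-SVP, ωB97X-D/6-311+G(d,p)//B3LYP-D3(BJ)/def2-SVP raises the barrier, counted from the separated molecules, by 5.8 kcal/mol, both in electronic energy in the gas phase.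

Continuum solvent comes at the end of these notes. Going from the gas phase to a conductor-like polarizable continuum model of acetonitrile at B3LYP-D3(BJ)/def2-SVP, in electronic energy, moves the barrier, counted from the separated molecules, by 0.8 kcal/mol, which counts as about the same, and going from the gas phase to the SMD (solvation model based on density) continuum model of acetonitrile at B3LYP-D3(BJ)/def2-SVP, in electronic energy, moves the barrier, counted from the separated molecules, by 0.4 kcal/mol, which counts as about the same. Going from the gas phase to a conductor-like polarizable continuum model of toluene at B3LYP-D3(BJ)/def2-SVP, in electronic energy, moves the barrier, counted from the separated molecules, by 0.4 kcal/mol, which counts as about the same, and going from the gas phase to the SMD (solvation model based on density) continuum model of toluene at B3LYP-D3(BJ)/def2-SVP, in electronic energy, moves the barrier, counted from the separated molecules, by 0.4 kcal/mol, which counts as about the same.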